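Student: Where along the path does the central bond of this bicycle give way, and how high is the climb to the furan?

Start with what the drawing shows. The reactant `[H]/N=C(\C)[C:3]12O[CH:4]1[CH:8]=[CH:7]2` has two small rings that share one edge. A three-membered ring holds the oxygen atom, and a four-membered ring holds a carbon-carbon double bond. C3 carries the imine carbon, which in turn bears a methyl group and the nitrogen with its hydrogen. C4 carries only a hydrogen and sits next to the oxygen and C8. The product `[H]/N=C(\C)[c:3]1o[cH:4][cH:8][cH:7]1` is a five-membered ring with the same oxygen, and the imine group still stands on C3. To get from one to the other, C3-C4 breaks. The double bond C7-C8 drops to a single bond, while C3-C7 rises to a double bond and C4-C8 rises to a double bond.

What would one expect from the structures alone? The forecaster reasoned that opening the shared edge of two small rings should set free a great deal of energy. It reasoned that the product ring would add stabilisation of its own. The forecaster thought that the central bond should already be weak in the reactant, so that a slight stretch would be enough to reach the top. The forecaster argued that the imine group next to C3 could spread out whatever character C3 takes on, and that this should take something off the barrier. From the large release of energy the forecaster inferred that the transition state should look like the reactant and come early. The forecaster pictured one bond cleavage with no intermediate, so that the path would run in one stage.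

Now follow the path itself. Two conventions come beforehand: by bond order is meant the Wiberg bond order in the IAO basis, and the level is B3LYP-D3(BJ)/def2-SVP in the gas phase and the energies are given in electronic energy, unless something else is named; a barrier is counted from the minimum at the reactant end of the path.

Look at the shared edge of the two rings near the reactant end of the stretch: 28% into the stretch of the path in which the bonds change, the electronic energy at B3LYP-D3(BJ)/def2-SVP in the gas phase stands at 15.6 kcal/mol above the minimum at the reactant end of the path; C3-C4 is 1.66 Å long (bond order 0.80).

Next, keep your eye on the same two carbon atoms close to the product end of the stretch. There, 96% into that stretch the energy stands at 36.0 kcal/mol; C3-C4 is 1.95 Å long (bond order 0.24).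

Where is the top of the path? In the calculation, the transition state lies at 93% of the stretch of the path in which the bonds change. On that position, the blind forecast that the transition state would be early does not hold: judged by how far the bond changes have come, the transition state is late.

How do the bond changes spread over the path? The forecast that the path would run in one stage holds: along the path the bonds change in one stage.

That leaves your question about the height. The path's own top corresponds to a 36.3 kcal/mol barrier in electronic energy above the minimum at the reactant end of the path at B3LYP-D3(BJ)/def2-SVP in the gas phase. A single-point energy on the same geometries yields a 39.6 kcal/mol barrier in electronic energy above the minimum at the reactant end of the path at ωB97M-V/def2-TZVP//B3LYP-D3(BJ)/def2-SVP in the gas phase. As for the size of the climb, the blind forecast of 11.0 kcal/mol for the barrier in electronic energy above the minimum at the reactant end of the path at B3LYP-D3(BJ)/def2-SVP in the gas phase lies 25.3 kcal/mol under the calculated value.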